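`FC(F)(F)[C:8]([CH:9]=[CH2:2])=[CH2:7].C/[N:5]=[CH:4]/C1OCCO1`

Student: What does putting a 1,3-dioxolan-2-yl group in place of an ethyl group on C4 of the imine do to this ring closure?

Good question; start with the drawings. The 1,3-dioxolan-2-yl member is drawn as `FC(F)(F)[C:8]([CH:9]=[CH2:2])=[CH2:7].C/[N:5]=[CH:4]/C1OCCO1>>C[N:5]1[CH2:2][CH:9]=[C:8](C(F)(F)F)[CH2:7][C@H:4]1C1OCCO1`, and the ethyl member as `FC(F)(F)[C:8]([CH:9]=[CH2:2])=[CH2:7].CC/[CH:4]=[N:5]/C>>CC[C@@H:4]1[CH2:7][C:8](C(F)(F)F)=[CH:9][CH2:2][N:5]1C`. The diene `[CH2:2]=[CH:9][C:8](=[CH2:7])C(F)(F)F` carries a trifluoromethyl group on C8, and its two methylene ends are C7 and C2. The imine has a methyl group on N5 and the varied group on C4. In one member, that group is attached through a carbon bearing two ring oxygens; in the other, it is the ethyl group. C7-C4 and C2-N5 form, and a ring of six atoms closes. C8-C9 rises to a double bond, while C7-C8, C9-C2 and C4-N5 each drop to a single bond. The change therefore sits directly on an atom that gains a bond.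

Before any number, consider what a forecaster expected from the structures alone. The forecaster reasoned that the trifluoromethyl group would leave the diene a weak donor, so the imine should be a strong acceptor for a good match. The forecaster expected the carbon between the two oxygens to draw electron density from C4 and to lower the energy of the imine's empty orbital. It thought the ethyl group would do the reverse. The forecaster expected the 1,3-dioxolan-2-yl member to have the lower barrier, and it guessed a figure for the gap.

The level is ωB97M-V/def2-TZVP//B3LYP-D3(BJ)/def2-SVP in the gas phase, the energies are given in electronic energy and a barrier is counted from the separated molecules, unless something else is named. Direction first: the blind forecast that the 1,3-dioxolan-2-yl member would have the lower barrier holds: the barrier in electronic energy above the separated molecules at ωB97M-V/def2-TZVP//B3LYP-D3(BJ)/def2-SVP in the gas phase for the ethyl member, 21.6 kcal/mol, is higher than that for the 1,3-dioxolan-2-yl member, 19.0 kcal/mol. The blind forecast of 1.5 kcal/mol for the gap by which the 1,3-dioxolan-2-yl member would lie below the other, both barriers taken in electronic energy above the separated molecules at ωB97M-V/def2-TZVP//B3LYP-D3(BJ)/def2-SVP in the gas phase, came out 1.1 kcal/mol too small, which counts as a hit. Across the pair, the barrier in electronic energy above the separated molecules at ωB97M-V/def2-TZVP//B3LYP-D3(BJ)/def2-SVP in the gas phase of the ethyl member lies 2.6 kcal/mol above that of the 1,3-dioxolan-2-yl member.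

Now look at each transition state, starting at the atom that carries the change. At C4 itself, C7-C4 at the transition state of the ethyl member, 2.55 Å, is longer than that bond at the transition state of the 1,3-dioxolan-2-yl member, 2.31 Å. Then comes the bond at N5, the other end of the imine: C2-N5 at the transition state of the 1,3-dioxolan-2-yl member, 2.02 Å, is longer than that bond at the transition state of the ethyl member, 1.89 Å.

Next, ask how far the bonds have come. Bond orders are Wiberg bond orders in the IAO basis, at B3LYP-D3(BJ)/def2-SVP. The mean share of their change in bond order that the two forming bonds have made at the transition state of the 1,3-dioxolan-2-yl member, 37%, and that at the transition state of the ethyl member, 36%, are about the same. The transition state is early in both members. Within the ethyl member, at the transition state of the ethyl member, C7-C4 is less advanced than C2-N5. How evenly do the two forming bonds change? The synchronicity at the transition state of the 1,3-dioxolan-2-yl member, 0.85, is larger than that at the transition state of the ethyl member, 0.63.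

Where does the step end? The reaction energy in electronic energy between the separate, relaxed molecules of the two sides at ωB97M-V/def2-TZVP//B3LYP-D3(BJ)/def2-SVP in the gas phase for the ethyl member, -36.0 kcal/mol, is higher than that for the 1,3-dioxolan-2-yl member, -39.4 kcal/mol. Beside the first pair of barriers stands a second pair: the barrier in electronic energy above the separated molecules at B3LYP-D3(BJ)/def2-SVP in the gas phase for the ethyl member, 15.4 kcal/mol, is higher than that for the 1,3-dioxolan-2-yl member, 10.1 kcal/mol.

Does the distance of the bond forming at C4 go along with the barrier in this pair?

In this pair the lower barrier in electronic energy above the separated molecules at ωB97M-V/def2-TZVP//B3LYP-D3(BJ)/def2-SVP in the gas phase goes with the shorter C7-C4 distance at the transition state.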